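What sits at the reacting atoms? In `[BH3-:1][NH3+:7].CC(C)[N:6]=[C:9](C)C>>[BH2:1][NH2:7].CC(C)[NH:6][CH:9](C)C`, the amine borane `[BH3-:1][NH3+:7]` holds hydrogen H1 on boron B1 and hydrogen H7 on nitrogen N7, with a negative formal charge drawn on B1 and a positive one on N7. The imine `C[C:9](C)=[N:6]C(C)C` has an isopropyl group on N6 and two methyl groups on C9, and these two atoms are joined by the double bond C9-N6.

As drawn, from left to right, this step is a transfer of two hydrogens from an amine borane to an imine.

What stands on the product side? There is the aminoborane `[BH2:1][NH2:7]`, with B1 and N7 drawn uncharged, and `CC(C)[NH:6][CH:9](C)C`, an amine with two isopropyl groups on N6.

Which bonds are new and which are gone? H7-N6 and H1-C9 form, one at each atom of the imine double bond. H7-N7 and B1-H1 break, one at each heavy atom of the amine borane. C9-N6 drops to a single bond.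

Both reaction energies are differences between the separate, relaxed molecules of the two sides, product side less reactant side; energies, geometries and harmonic frequencies alike come from B3LYP-D3(BJ)/def2-SVP, gas phase; the class is one in which two molecules become two others; each species counts as an ideal gas at 1 atm, 298.15 K. For this step the calculation gives a reaction energy of -25.7 kcal/mol in electronic energy and of -22.3 kcal/mol in free energy: its correction is +3.4 kcal/mol. By itself the entropy term is +1.8 kcal/mol: no molecule is gained or lost, so little free motion is traded for vibration or back; the rest of the correction, +1.6 kcal/mol, is zero-point energy and thermal enthalpy. Whatever the class, over 2,071 computed steps in which two molecules become two others, the largest with 23 non-hydrogen atoms, the median correction is +1.9 kcal/mol, four in five from +0.1 kcal/mol to +3.7 kcal/mol; without a class to go by, the estimate is the electronic reaction energy plus 1.9 kcal/mol, give or take 1.8 kcal/mol. A step run backwards has the opposite correction, though, so that estimate holds only for steps like those counted. In this class by itself 127 steps are counted: a median correction of +1.8 kcal/mol, with four in five from +1.1 kcal/mol to +2.8 kcal/mol; this step's own correction lies over that range. To estimate the reaction energy in free energy of a further step of this class, add 1.8 kcal/mol to its electronic reaction energy and allow 1.0 kcal/mol (how far that range reaches from its median); the two margins come from how far the corrections scatter; the error of the level itself is in neither. On this step, by the count of molecules alone, -25.7 kcal/mol plus 1.9 kcal/mol gives -23.8 kcal/mol, 1.5 kcal/mol from the computed -22.3 kcal/mol: inside the count's margin of 1.8 kcal/mol. With the class's median instead, -25.7 kcal/mol plus 1.8 kcal/mol makes -23.9 kcal/mol, 1.6 kcal/mol away from the computed -22.3 kcal/mol, outside the class's margin of 1.0 kcal/mol; on this step the rule by the count of molecules is the closer of the two.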